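I begin with what the forecaster could see. It had the two drawn structures, the list of bonds that change, the method and the medium. It had no number from any calculation. I want to replay its reasoning and then set the numbers beside it.

The reactant is `C#CC(C)(N)CO`, with labels `C#[C:9][C:8](C)(N)[CH2:3][OH:2]`. The product is `C#[C:9][CH2:3][C:8](C)(N)[OH:2]`. I read the drawing. In the reactant C8 carries a methyl group, an amino group, the alkynyl carbon C9 and the methylene carbon C3. C3 carries the hydroxyl oxygen O2. In the product the two groups have changed places. C3-C9 forms. C8-O2 forms. C8-C9 breaks. C3-O2 breaks. The four reacting atoms make a ring of four at the transition state. There is one molecule on each side.

Now the forecast. The forecaster pictured the alkynyl carbon and the hydroxyl oxygen exchanging places in one four-centred arrangement. It reasoned that both old bonds would have to be stretched while the new ones gave only partial support. It reasoned that such an exchange should be costly. The forecaster judged the alkynyl group a reasonable migrator, since its pi system could bridge the two carbons. The forecaster judged the hydroxyl group a poor migrator, with lone pairs that would help only weakly. It thought that the amino and methyl groups on C8 would give some help to the departure of C9. From this it expected a very high barrier. The forecaster argued that the two groups would move in opposite directions across the same bond, so it expected a central transition state. It expected both breaking bonds to be stretched beyond their normal lengths but not severed.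

I turn to the geometry of the saddle point. The calculation gives lengths of 2.08 Å for C3-C9 and 2.19 Å for C8-O2 and 2.38 Å for C8-C9 and 1.87 Å for C3-O2 at the transition state.

Next I ask how far each bond has changed. One definition is needed: by bond order is meant the Wiberg bond order in the IAO basis, by charge the IAO charge, at B3LYP-D3(BJ)/def2-SVP on the data set's geometries. On the two breaking bonds: C8-C9 stands at 88% of its change in bond order at the transition state, and C3-O2 stands at 56% of its change in bond order. On the two forming bonds: C3-C9 stands at 37% of its change in bond order, and C8-O2 stands at 15% of its change in bond order. Over the whole ring, the four forming and breaking bonds have made 49% of their change in bond order on average.

The charges come next. The calculation gives a charge of 0.33 e on C8 and a charge of -0.33 e on C9. The oxygen carries a charge of -0.74 e on O2.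

Now I need energies. A word on convention: what follows is electronic energy at B3LYP-D3/TZVP in the gas phase wherever nothing else is named, with each barrier counted from the reactant as the data set optimised it on its own. The energies are the RGD1 data set's own, at B3LYP-D3/TZVP; the set assigned the saddle point to this reaction with a trained classifier and reports no path followed from it at a DFT level; bond orders and charges are ours, at B3LYP-D3(BJ)/def2-SVP on the data set's geometries. For the forward direction the calculation gives a barrier of 77.9 kcal/mol in electronic energy at B3LYP-D3/TZVP in the gas phase (above the reactant as the data set optimised it on its own). Between the two sides it gives a reaction energy of -11.2 kcal/mol in electronic energy at B3LYP-D3/TZVP in the gas phase (between the molecules of the two sides, each as the data set optimised it on its own). For the way back it gives a reverse barrier of 89.1 kcal/mol in electronic energy at B3LYP-D3/TZVP in the gas phase (above the product as the data set optimised it on its own).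

I go through the verdicts one at a time. On the barrier: the blind forecast of 70.0 kcal/mol for the barrier in electronic energy at B3LYP-D3/TZVP in the gas phase (above the reactant as the data set optimised it on its own) came out 7.9 kcal/mol too low. On the position of the saddle point: the blind forecast that the transition state would be central holds: the saddle point is central. On the carbon-carbon bond that breaks: the blind forecast of 2.00 Å for C8-C9 at the transition state came out 0.38 Å too short. On the carbon-oxygen bond that breaks: the forecast of 1.95 Å for C3-O2 came out 0.08 Å too long, which counts as a hit.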